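Let us put the step on the board: `N#CC[N:4]=[N+:2]=[N-:9].COC(=O)[CH:8]=[C:3](C)C>>COC(=O)[C@@H:8]1[N:9]=[N:2][N:4](CC#N)[C:3]1(C)C`. On the azide, N4 carries the cyanomethyl group, N2 is the central nitrogen and N9 is the terminal one. On the alkene, C3 carries two methyl groups, and its neighbour C8 carries the ester group and one hydrogen. N4-C3 forms, N9-C8 forms, and C3-C8 and N2-N4 each drop to a single bond. The product holds a new ring of five atoms: three nitrogens and two carbons. As drawn, from left to right, this step is a 1,3-dipolar cycloaddition of an azide to an alkene.

What can we say from the drawing alone? The forecaster reasoned that making C3 a quaternary carbon would cost energy at the transition state. It reasoned that losing the conjugation between the double bond and the ester group would cost energy as well. The forecaster thought the cyano group would drain electron density from the azide through the methylene. It argued that neither partner would then be a strong donor, so the orbital gap should not be small. For the overall energy, two new bonds should replace pi bonds, so the step should be clearly downhill. The forecaster expected the quaternary carbon and the lost conjugation to trim that gain.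

Before we write any number down, we need one convention: unless something else is named, an energy here is an electronic energy at ωB97M-V/def2-TZVP on geometries from B3LYP-D3(BJ)/def2-SVP in the gas phase, and a barrier is counted from the separated molecules. For this saddle point we have a barrier in electronic energy above the separated molecules at ωB97M-V/def2-TZVP//B3LYP-D3(BJ)/def2-SVP in the gas phase that comes to 18.3 kcal/mol. The blind forecast of 26.0 kcal/mol for the barrier in electronic energy above the separated molecules at ωB97M-V/def2-TZVP//B3LYP-D3(BJ)/def2-SVP in the gas phase lies 7.7 kcal/mol over the calculated value.

What if we count from the complex of the two partners, the minimum at the reactant end of the path? The climb from there is a barrier in electronic energy above the complex of the two partners at ωB97M-V/def2-TZVP//B3LYP-D3(BJ)/def2-SVP in the gas phase that comes to 23.7 kcal/mol. How far apart do the two zeros lie? Counted from the complex of the two partners the barrier in electronic energy at B3LYP-D3(BJ)/def2-SVP in the gas phase is 7.2 kcal/mol higher than counted from the separated molecules. One caution: in a basis of this size each partner borrows the other's basis functions once the two are close, which lowers the complex and the transition state by a few kcal/mol against the separated molecules (basis-set superposition).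

Now we keep the geometries and change the method. On the geometries optimised at B3LYP-D3(BJ)/def2-SVP, the saddle point's and those of the minima on both sides, the barrier in electronic energy above the separated molecules in the gas phase comes to 12.3 kcal/mol at B3LYP-D3(BJ)/def2-SVP, 16.0 kcal/mol at M06-2X/6-31G(d), 21.1 kcal/mol at M06-2X/def2-TZVP and 18.3 kcal/mol at ωB97M-V/def2-TZVP. We mark the two shifts beside those values. In electronic energy in the gas phase, the change from B3LYP-D3(BJ)/def2-SVP to M06-2X/6-31G(d)//B3LYP-D3(BJ)/def2-SVP raises the barrier, counted from the separated molecules, by 3.7 kcal/mol. In electronic energy in the gas phase, the change from B3LYP-D3(BJ)/def2-SVP to M06-2X/def2-TZVP//B3LYP-D3(BJ)/def2-SVP raises the barrier, counted from the separated molecules, by 8.8 kcal/mol.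

Where does the step lead? The calculation reaches a reaction energy of -28.5 kcal/mol in electronic energy between the separate, relaxed molecules of the two sides at ωB97M-V/def2-TZVP//B3LYP-D3(BJ)/def2-SVP in the gas phase. The blind forecast of -21.0 kcal/mol for the reaction energy in electronic energy between the separate, relaxed molecules of the two sides at ωB97M-V/def2-TZVP//B3LYP-D3(BJ)/def2-SVP in the gas phase lies 7.5 kcal/mol over the calculated value. The path ends with a reaction energy of -22.3 kcal/mol in electronic energy between the minima at the two ends of the path at ωB97M-V/def2-TZVP//B3LYP-D3(BJ)/def2-SVP in the gas phase. We also have a reaction energy of -16.6 kcal/mol in electronic energy between the minima at the two ends of the path at B3LYP-D3(BJ)/def2-SVP in the gas phase.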